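`[CH:5]#[N+:4][O-:2].COC[CH:3]=[CH2:1]`

When the group on C5 of a nitrile oxide is exchanged, which computed quantity changes along with the barrier to its addition across the double bond of `C=CCOC`?

Five members pose this question. Take the hydrogen member as the model: `[CH:5]#[N+:4][O-:2].COC[CH:3]=[CH2:1]>>COC[C@H:3]1[O:2][N:4]=[CH:5][CH2:1]1`. In each member the terminal carbon C1 of the alkene bonds to C5, and the oxygen O2 bonds to C3. Two bonds form, C5-C1 and O2-C3, and C1-C3 drops to a single bond. C5-N4, a triple bond as drawn in the reactant, stands as a double bond in the product. At the transition state the reacting atoms C1, C3, O2, N4 and C5 form a ring of five atoms, in all five members alike.

What differs sits on C5 alone, an atom that takes up one of the new bonds. The methoxymethyl chain on C3 is the same throughout. The hydrogen member `[CH:5]#[N+:4][O-:2]` has a hydrogen on C5, and the bromo member `[O-:2][N+:4]#[C:5]Br` has a bromine atom there. In the methyl member `C[C:5]#[N+:4][O-:2]` a carbon is attached to C5, and the same is true of the remaining two. These are the 4-fluorophenyl member `[O-:2][N+:4]#[C:5]c1ccc(F)cc1` and the 4-nitrophenyl member `O=[N+]([O-])c1ccc([C:5]#[N+:4][O-:2])cc1`, which share a six-membered carbon ring on C5, with the fluorine or the nitro group on the ring carbon opposite the point of attachment.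

How high is each barrier? Energies are given in electronic energy at ωB97M-V/def2-TZVP//B3LYP-D3(BJ)/def2-SVP in the gas phase, unless something else is named, and a barrier is counted from the separated molecules. The hydrogen and bromo members come first: the barrier in electronic energy above the separated molecules at ωB97M-V/def2-TZVP//B3LYP-D3(BJ)/def2-SVP in the gas phase for the hydrogen member, 14.0 kcal/mol, is higher than that for the bromo member, 9.9 kcal/mol. Among the members whose group joins C5 through carbon, the barrier in electronic energy above the separated molecules at ωB97M-V/def2-TZVP//B3LYP-D3(BJ)/def2-SVP in the gas phase for the methyl member, 14.2 kcal/mol, is higher than that for the 4-fluorophenyl member, 12.9 kcal/mol. The calculation completes the set with a 10.9 kcal/mol barrier in electronic energy above the separated molecules at ωB97M-V/def2-TZVP//B3LYP-D3(BJ)/def2-SVP in the gas phase for the 4-nitrophenyl member. The five members span a range of 4.3 kcal/mol between the lowest and the highest value of the barrier in electronic energy above the separated molecules at ωB97M-V/def2-TZVP//B3LYP-D3(BJ)/def2-SVP in the gas phase in the series.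

Bond orders are Wiberg bond orders in the IAO basis and charges are IAO charges, at B3LYP-D3(BJ)/def2-SVP. The first quantity to set beside the barriers is the charge on C5, the atom that bears the varied group. In rising order of the charge on C5 at the transition state: the hydrogen member, -0.14 e, and the bromo member, -0.13 e, about the same; the 4-fluorophenyl member, 0.03 e, and the 4-nitrophenyl member, 0.04 e, and the methyl member, 0.05 e, about the same. Does that charge go along with the barrier?

Among the five members, in two of the four pairs that differ in both, the lower barrier in electronic energy above the separated molecules at ωB97M-V/def2-TZVP//B3LYP-D3(BJ)/def2-SVP in the gas phase goes with the more negative charge on C5 at the transition state, in the other two with the more positive: the two do not go one way together; in four further pairs the barrier differs though that charge does not.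

How far have the two forming bonds come at the saddle point? The transition state is early in all five members. The two forming bonds have made 22% of their change in bond order on average at the transition state of the bromo member, and the two forming bonds have made 27% of their change in bond order on average at the transition state of the methyl member. How evenly do the bonds change? The calculation assigns a synchronicity of 0.87 at the transition state of the bromo member and a synchronicity of 0.83 at the transition state of the 4-nitrophenyl member.

The remaining quantity concerns the two sides of the step, the reactants and the product. In rising order of the reaction energy in electronic energy between the separate, relaxed molecules of the two sides at ωB97M-V/def2-TZVP//B3LYP-D3(BJ)/def2-SVP in the gas phase: the bromo member, -60.7 kcal/mol; the 4-nitrophenyl member, -54.3 kcal/mol; the 4-fluorophenyl member, -51.6 kcal/mol, and the hydrogen member, -51.3 kcal/mol, and the methyl member, -51.2 kcal/mol, about the same. Does the reaction energy go along with the barrier here?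

Among the five members, in every pair that differs in both, the lower barrier in electronic energy above the separated molecules at ωB97M-V/def2-TZVP//B3LYP-D3(BJ)/def2-SVP in the gas phase goes with the lower reaction energy between the separate, relaxed molecules of the two sides; in two further pairs the barrier differs though the reaction energy does not.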